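`CC(=O)[N:1](N)[CH2:9][OH:7]`

Let us put the bond changes on the board as we start. O7-H9 forms, C9-H9 breaks, and C9-O7 breaks. The starting material is `CC(=O)[N:1](N)[CH2:9][OH:7]`, and we can read off it that C9 carries H9 and the hydroxyl oxygen O7, and that C9 is bonded to N1. N1 in turn holds the acetyl group and the amino group. The products are `[H]/[C-:9]=[N+:1](\N)C(C)=O` and water, `[OH2:7]`. So H9 and O7 both leave the same carbon, and they leave joined to each other. What remains is drawn with a formal negative charge on C9 and a formal positive charge on N1. C9-N1, drawn single in the reactant, rises to a double bond in that drawing.

At the saddle point, C9, H9 and O7 make up a three-membered ring of reacting atoms, and C9-N1 lies outside that ring.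

Now we need energies, and we fix the convention beforehand: what follows is electronic energy at B3LYP-D3(BJ)/def2-SVP in the gas phase wherever nothing else is named, with each barrier counted from the minimum at the reactant end of the path. All the stationary points of this path come from that one optimisation, and each further level is a single point on them.

How high is the climb for pulling water off one carbon? We find a barrier of 67.8 kcal/mol in electronic energy above the minimum at the reactant end of the path at B3LYP-D3(BJ)/def2-SVP in the gas phase. And where does the product end of the path lie? There we have a reaction energy in electronic energy between the minima at the two ends of the path at B3LYP-D3(BJ)/def2-SVP in the gas phase that comes to 51.3 kcal/mol.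

What does the dispersion correction contribute here? We strike it out and obtain a barrier of 67.9 kcal/mol in electronic energy above the minimum at the reactant end of the path at B3LYP/def2-SVP//B3LYP-D3(BJ)/def2-SVP in the gas phase. Stated as a shift, at B3LYP-D3(BJ)/def2-SVP, in electronic energy, the D3(BJ) dispersion term moves the barrier, counted from the minimum at the reactant end of the path, by 0.1 kcal/mol, which counts as about the same. For the two ends of the path this level yields a reaction energy in electronic energy between the minima at the two ends of the path at B3LYP/def2-SVP//B3LYP-D3(BJ)/def2-SVP in the gas phase that comes to 50.7 kcal/mol.

Next on the board is a level with another functional and another basis set. How does this same saddle point look there? The single points give a barrier of 74.6 kcal/mol in electronic energy above the minimum at the reactant end of the path at M06-2X/def2-TZVP//B3LYP-D3(BJ)/def2-SVP in the gas phase. Beside the starting value, set against B3LYP-D3(BJ)/def2-SVP, M06-2X/def2-TZVP//B3LYP-D3(BJ)/def2-SVP raises the barrier, counted from the minimum at the reactant end of the path, by 6.8 kcal/mol, both in electronic energy in the gas phase. The accompanying number for the whole step is a reaction energy in electronic energy between the minima at the two ends of the path at M06-2X/def2-TZVP//B3LYP-D3(BJ)/def2-SVP in the gas phase that comes to 52.4 kcal/mol.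

One level remains, with the same basis set as the one just discussed. For the step as a whole it has a reaction energy in electronic energy between the minima at the two ends of the path at ωB97M-V/def2-TZVP//B3LYP-D3(BJ)/def2-SVP in the gas phase that comes to 50.5 kcal/mol. For the climb it returns a barrier of 71.3 kcal/mol in electronic energy above the minimum at the reactant end of the path at ωB97M-V/def2-TZVP//B3LYP-D3(BJ)/def2-SVP in the gas phase. As for the shift, set against B3LYP-D3(BJ)/def2-SVP, ωB97M-V/def2-TZVP//B3LYP-D3(BJ)/def2-SVP raises the barrier, counted from the minimum at the reactant end of the path, by 3.5 kcal/mol, both in electronic energy in the gas phase.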